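`C[C:1](=[CH2:2])[C:3](F)=[CH2:8].C[CH:6]=[O:5]>>C[C:1]1=[C:3](F)[CH2:8][O:5][C@H:6](C)[CH2:2]1`

`C[C:1](=[CH2:2])[C:3](F)=[CH2:8].COC(=O)[CH:6]=[O:5]>>COC(=O)[C@@H:6]1[CH2:2][C:1](C)=[C:3](F)[CH2:8][O:5]1`

Taken from left to right as drawn, the one reaction is a hetero-Diels-Alder reaction of a diene with a heterodienophile and so is the other.

Both left-hand sides hold the same diene, a chain of the four carbons C2, C1, C3 and C8, with a methyl group on C1 and a fluorine atom on C3. Its double bonds are C2-C1 and C3-C8. Beside it stands a carbonyl partner with a double bond C6-O5 and one hydrogen on C6. Each right-hand side holds a single molecule, a six-membered ring that runs through C2, C1, C3, C8, O5 and C6. The ring has two bonds that the left-hand side lacks: C2-C6 forms and C8-O5 forms. The double bonds of the left-hand side are gone: C2-C1, C3-C8 and C6-O5 each drops to a single bond, while C1-C3 rises to a double bond. The one group that is changed stands on C6: a methyl group in the methyl member, and a methoxycarbonyl group, attached through its carbonyl carbon, in the methoxycarbonyl member. On the left-hand side this group sits directly on the carbonyl carbon C6. On the right-hand side it sits on the same atom, now a ring carbon bonded to O5 and C2. None of the group's own bonds forms or breaks.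

Neither the kind of energy nor the level changes: each number is an electronic reaction energy at B3LYP-D3(BJ)/def2-SVP; both reaction energies are defined alike: the difference between the separate, relaxed molecules of the two sides, with the left-hand side subtracted; structures are not part of the comparison: reactants and products are the gas-phase ones in both media; lower means further towards the negative; at 1.0 kcal/mol or less apart, two reaction energies are too close to call.

The reaction energies in the gas phase are -26.3 kcal/mol (the methyl member) and -32.5 kcal/mol (the methoxycarbonyl member), so that the methoxycarbonyl member lies 6.2 kcal/mol lower.

The methyl member has a reaction energy of -24.7 kcal/mol in a conductor-like polarizable continuum model of toluene, the methoxycarbonyl member one of -31.3 kcal/mol, so that the methoxycarbonyl member lies 6.6 kcal/mol lower.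

The difference, the methoxycarbonyl member's reaction energy less the methyl member's, is itself a reaction energy: that of a formal exchange, the methoxycarbonyl member's reaction run forwards and the methyl member's run backwards.

The step from the gas phase to the conductor-like model of toluene changes the reaction energy of the methyl member by +1.6 kcal/mol and that of the methoxycarbonyl member by +1.2 kcal/mol; the difference between the two changes by 0.4 kcal/mol, from -6.2 kcal/mol to -6.6 kcal/mol.

The count for this class covers 479 pairs built from 470 reactions: a pair's difference changes by a median of 0.3 kcal/mol, against 1.1 kcal/mol for a reaction energy alone, both as sizes; in eight pairs out of ten the change is 0.7 kcal/mol or less; a lower member is named in the gas phase in 337 pairs; in the conductor-like model of toluene that member stays lower in 324, gives way in none, and the call is too close in 13; this pair is part of that count.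

Given a further pair from this class, no correction is applied: the difference in the gas phase is taken over in the conductor-like model of toluene, and eight times out of ten that misses by 0.7 kcal/mol or less; of the 337 ranked pairs the ranking survives in 324; for a single reaction energy the median shift is 1.1 kcal/mol, two times the difference's 0.3 kcal/mol or more; whether the continuum model is right in itself, these counts do not say.

This pair's own difference changes by 0.4 kcal/mol between the two settings, within the rule's 0.7 kcal/mol; the ranking is the same both times: the methoxycarbonyl member lies lower in the gas phase and in the conductor-like model of toluene.

How often such an estimate holds was counted on some computed cases of the class; for further cases it may hold less often.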